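Let us begin with what the forecaster had on the board: two structures, the bonds that change, the level, the medium and the question asked. It had no number of the calculation, no energy, no length and no bond order. We write the step up as it saw it: `[CH3:6][OH:7].CC(C)C[N:3]=[CH2:5]>>[CH2:6]=[O:7].CC(C)C[NH:3][CH3:5]`.

The step drawn here, read from left to right, is an uncatalysed transfer of two hydrogens from an alcohol to an imine.

Partner A is `[CH3:6][OH:7]`, which bears H7, C6, O7 and H6, and partner B is `[CH2:5]=[N:3]CC(C)C`, which bears N3 and C5. Reading the drawing, H6 leaves C6 and goes to C5, while H7 leaves O7 and goes to N3. C6-O7 rises to a double bond and C5-N3 drops to a single bond. The alkyl chain on N3 takes no part in the drawn changes.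

Now the reasoning from the structures. The forecaster pictured a cyclic arrangement running through O7, H7, N3, C5, H6 and C6. H7 would travel as a proton and H6 as a hydride. The forecaster reasoned that the imine carbon alone would have to break the carbon-hydrogen bond of partner A because no acid or base would polarise either partner. It reasoned that the nitrogen lone pair would have to pull on H7 in the same event. The forecaster concluded that the barrier should carry the whole cost of this unassisted transfer. The forecaster argued that saturating the carbon-nitrogen double bond would roughly offset the cost of oxidising partner A. A cyclic transfer with so even a balance should pass through a central transition state, with both hydrogens roughly midway. For H6, the forming bond to C5 was expected to be stretched well beyond its final length. The forecaster assumed that proton motion would lag behind hydride motion, and it judged that the breaking O7-H7 bond would be the less advanced of the two.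

Now we turn to the calculation. It locates a saddle point with a single imaginary frequency of 1121i cm-1, and along the path the bonds change in one stage.

How high is the climb to that saddle point? We need our convention for that: barriers are counted from the separated molecules; unless something else is named they are given in electronic energy, in the gas phase, at ωB97M-V/def2-TZVP//B3LYP-D3(BJ)/def2-SVP. We can ask what a surrounding medium does to the climb.

Going from the gas phase to a conductor-like polarizable continuum model of acetonitrile at B3LYP-D3(BJ)/def2-SVP, in electronic energy, raises the barrier, counted from the separated molecules, by 1.3 kcal/mol.

Going from the gas phase to the SMD (solvation model based on density) continuum model of toluene at B3LYP-D3(BJ)/def2-SVP, in electronic energy, moves the barrier, counted from the separated molecules, by 0.0 kcal/mol, which counts as about the same.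

Back in the gas phase, we compare methods. With the saddle point and the minima on both sides kept as optimised at B3LYP-D3(BJ)/def2-SVP, the barrier in electronic energy above the separated molecules in the gas phase comes to 18.2 kcal/mol at B3LYP-D3(BJ)/def2-SVP, 21.5 kcal/mol at PBE0-D3(BJ)/def2-TZVP, 22.7 kcal/mol at ωB97X-D/def2-SVP, 27.5 kcal/mol at ωB97X-D/def2-TZVP and 29.4 kcal/mol at ωB97M-V/def2-TZVP.

The blind forecast of 36.0 kcal/mol for the barrier in electronic energy above the separated molecules at ωB97M-V/def2-TZVP//B3LYP-D3(BJ)/def2-SVP in the gas phase lies 6.6 kcal/mol over the calculated value.

We also note a reaction energy in electronic energy between the separate, relaxed molecules of the two sides at ωB97M-V/def2-TZVP//B3LYP-D3(BJ)/def2-SVP in the gas phase that comes to -2.2 kcal/mol.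

Let us follow the two hydrogens, one at a time. The hydrogen on the carbon of partner A sets out with H6-C6 measuring 1.11 Å at the reactant end of the path. At the saddle point we read H6-C6 measuring 1.28 Å at the transition state and H6-C5 measuring 1.53 Å.

The forecast of 1.45 Å for H6-C5 is 0.08 Å shorter than the calculated value and counts as a hit.

H6 comes to rest with H6-C5 measuring 1.12 Å at the product end of the path. The hydroxyl hydrogen sets out with O7-H7 measuring 0.98 Å at the reactant end of the path. At the saddle point we read H7-N3 measuring 1.14 Å at the transition state and O7-H7 measuring 1.36 Å.

On the oxygen side, the forecast of 1.15 Å for O7-H7 is 0.21 Å shorter than the calculated value.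

H7 comes to rest with H7-N3 measuring 1.02 Å at the product end of the path. What moves in the crossing itself? Of the stretching of the four forming and breaking bonds in the imaginary mode, O7-H7 makes up 35%, and of the stretching of the four forming and breaking bonds in the imaginary mode, H6-C5 makes up 28%.

Next we look at the two partners as whole molecules. The gap from the HOMO of partner A to the LUMO of partner B at B3LYP-D3(BJ)/def2-SVP, 7.0 eV, is smaller than the gap from the HOMO of partner B to the LUMO of partner A at B3LYP-D3(BJ)/def2-SVP, 8.3 eV.

For the bonds and atoms we fix our yardstick: bond orders are Wiberg bond orders in the IAO basis and charges are IAO charges, at B3LYP-D3(BJ)/def2-SVP. Charge passes between the partners, and partner A has taken up 0.03 e of charge at the transition state, while partner B has given up 0.03 e of charge at the transition state.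

Around H6 the saddle point has an H6-C6 bond order of 0.60 at the transition state and an H6-C5 bond order of 0.34. Around H7 it has an O7-H7 bond order of 0.29 and an H7-N3 bond order of 0.60. The heavy-atom frame carries a C6-O7 bond order of 1.31 and a C5-N3 bond order of 1.45.

How far has each bond come? H6-C5 has covered 36% of the way to its product bond order, and H6-C6 has covered 37% of the way to its product bond order. For the other hydrogen, H7-N3 has covered 63% of the way to its product bond order, and O7-H7 has covered 64% of the way to its product bond order. The forecast that the proton would lag behind the hydride does not hold: the breaking of O7-H7 is more advanced than that of H6-C6. The whole step has a synchronicity of 0.82 at the transition state, and the four forming and breaking bonds have made 50% of their change in bond order on average at the transition state.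

Turning to position along the path, the blind forecast that the transition state would be central holds: the saddle point is central.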